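`C[C:2]1(C)[C:5](C(F)F)=[CH:9][CH2:8][S:7]1(=O)=O`

Two methyl groups sit on C2, and C2 is bonded directly to the sulfur S7, which carries two oxygens. The other carbon on S7 is C8, a methylene carbon. Next to C2 stands C5, which bears a difluoromethyl group; next to C8 stands C9, a ring carbon with one hydrogen. C5 and C9 share the one carbon-carbon double bond of the ring. The two carbons held by S7 differ in what they carry: C2 has two methyl groups and no hydrogen, C8 has two hydrogens and no methyl group. The ring as drawn has five members.

The step as drawn is `C[C:2]1(C)[C:5](C(F)F)=[CH:9][CH2:8][S:7]1(=O)=O>>C[C:2](C)=[C:5](C(F)F)[CH:9]=[CH2:8].O=[S:7]=O`.

The step drawn here, read from left to right, is a cheletropic loss of sulfur dioxide from a 3-sulfolene to a diene.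

Reading the two sides against each other, C2-S7 breaks and C8-S7 breaks, and the sulfur leaves with both oxygens as a molecule of its own. On the carbon side, C2-C5 rises to a double bond, C9-C8 rises to a double bond, and C5-C9 drops to a single bond. The right-hand side holds a chain of four carbons, C2, C5, C9 and C8, with the difluoromethyl group still on C5 and the two methyl groups still on C2.

Three matters stay open from the drawing alone: where the transition state lies, how high it stands, and how far the breaking bonds have changed there. Two conventions come in here. Bond orders are Wiberg bond orders in the IAO basis. Unless the sentence names something else, read every energy as electronic energy at B3LYP-D3(BJ)/def2-SVP in the gas phase and every barrier as measured from the minimum at the reactant end of the path.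

Where on the path does the transition state lie? The transition state is reached at 47% of the stretch of the path in which the bonds change. Along the path the bonds change in one stage. The atoms to look at there are C2, C8 and S7, in the two bonds that break. The point at 47% of the stretch of the path in which the bonds change has an electronic energy at B3LYP-D3(BJ)/def2-SVP in the gas phase of 23.2 kcal/mol above the minimum at the reactant end of the path, with 2.31 Å for C2-S7 (bond order 0.32), 2.41 Å for C8-S7 (0.29).

How high is the climb to the transition state? The climb comes out as a 23.2 kcal/mol barrier above the minimum at the reactant end of the path, in electronic energy at B3LYP-D3(BJ)/def2-SVP in the gas phase. Beside it stands a 37.0 kcal/mol barrier above the minimum at the reactant end of the path, in electronic energy at ωB97M-V/def2-TZVP//B3LYP-D3(BJ)/def2-SVP in the gas phase.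

How far have the two breaking bonds changed at the transition state? The two breaking bonds have made 59% of their change in bond order at the transition state, on average: by that measure (under 40% early, over 60% late) it is central; where it lies on the way, in per cent of the stretch, is another measure.

How long are C2-S7 and C8-S7 near the close of the stretch in which they change? The point at 99% of the stretch of the path in which the bonds change has an electronic energy at B3LYP-D3(BJ)/def2-SVP in the gas phase of 13.3 kcal/mol above the minimum at the reactant end of the path, with 2.76 Å for C2-S7 (bond order 0.07), 2.98 Å for C8-S7 (0.04).

The path goes on beyond the point at 99% of that stretch: the energy there is still 10.8 kcal/mol above the minimum at the product end of the path. The calculation gives a reaction energy that comes to 2.5 kcal/mol between the minima at the two ends of the path, in electronic energy at B3LYP-D3(BJ)/def2-SVP in the gas phase. On the same geometries the more reliable ωB97M-V/def2-TZVP gives this step a reaction energy of +14.3 kcal/mol.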